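A forecaster shown only the structures would look first at the two ends of the diazo unit in this step: `C[C:6](C)=[N+:9]=[N-:4].COC(=O)C[C:1](C)=[CH2:7]>>COC(=O)C[C@@:1]1(C)[N:4]=[N:9][C:6](C)(C)[CH2:7]1`.

The step drawn here, read from left to right, is a 1,3-dipolar cycloaddition of a diazo compound to an alkene.

Partner A is `C[C:6](C)=[N+:9]=[N-:4]`, which bears N4, C6 and N9, and partner B is `[CH2:7]=[C:1](C)CC(=O)OC`, which bears C1 and C7.

Two bonds form, C6-C7 and N4-C1, and the product holds a ring of five atoms: C1, N4, N9, C6 and C7. The alkene bond C7-C1 drops to a single bond, and C6-N9 drops to a single bond. C6 carries two methyl groups, C7 is a bare methylene end, and C1 carries a methyl group and a methylene bearing the ester group.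

The forecaster reasoned that C6 would be the nucleophilic end of the dipole and that N4 would be the electrophilic end. The forecaster reasoned that the ester group would act on the alkene only weakly because it sat one carbon removed. The forecaster expected a moderate frontier gap, and it thought that the two methyl groups on C6 would raise the barrier somewhat. The forecaster expected C6-C7 to be the shorter contact at the transition state because C6 should be the better nucleophile and C7 the less substituted end. The forecaster reasoned that N4-C1 would stay clearly longer since C1 would become a quaternary centre. In the forecaster's view a strongly exothermic step should have an early transition state, with both forming bonds still long.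

The optimised transition state has C6-C7 measuring 2.19 Å at the transition state, set against C6-C7 measuring 1.55 Å at the product end of the path. The blind forecast of 2.22 Å for C6-C7 at the transition state proved 0.03 Å too long, which counts as a hit. For the nitrogen-carbon contact, the same structure has N4-C1 measuring 2.38 Å, set against N4-C1 measuring 1.50 Å at the product end of the path. The blind forecast of 2.60 Å for N4-C1 at the transition state proved 0.22 Å too long. Along the path the bonds change in one stage.

To follow the bonds themselves, note that the charges are IAO charges and the bond orders are of Wiberg's kind, in the IAO basis, at B3LYP-D3(BJ)/def2-SVP. The two forming bonds show a C6-C7 bond order of 0.37 at the transition state and an N4-C1 bond order of 0.26. Elsewhere among the reacting atoms the saddle point has a C6-N9 bond order of 1.24, a C7-C1 bond order of 1.55 and an N9-N4 bond order of 2.25. In terms of progress, C6-C7 stands at 37% of its change in bond order, and N4-C1 stands at 27% of its change in bond order. On average the two forming bonds stand at 32% of their change in bond order. The blind forecast that the transition state would be early holds: this is an early transition state.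

Turning to the frontier orbitals, the gap from the HOMO of partner A to the LUMO of partner B at B3LYP-D3(BJ)/def2-SVP, 5.2 eV, is smaller than the gap from the HOMO of partner B to the LUMO of partner A at B3LYP-D3(BJ)/def2-SVP, 5.8 eV. In the calculation, partner A has given up 0.09 e of charge at the transition state, and partner B has taken up 0.09 e of charge at the transition state.

The energies remain. For these, what follows is electronic energy at ωB97M-V/def2-TZVP on geometries from B3LYP-D3(BJ)/def2-SVP in the gas phase, with each barrier counted from the complex of the two partners, wherever nothing else is named. The electronic distortion energy of partner A at B3LYP-D3(BJ)/def2-SVP in the gas phase, 19.1 kcal/mol, is larger than that of partner B, 9.0 kcal/mol. Against this stands an electronic interaction energy of -20.7 kcal/mol between the two distorted partners at the transition state at B3LYP-D3(BJ)/def2-SVP in the gas phase. The overall step comes with a -36.3 kcal/mol reaction energy in electronic energy between the minima at the two ends of the path at ωB97M-V/def2-TZVP//B3LYP-D3(BJ)/def2-SVP in the gas phase. Counted from the separated molecules, the calculation arrives at a barrier that comes to 7.3 kcal/mol in electronic energy above the separated molecules at B3LYP-D3(BJ)/def2-SVP in the gas phase. Counted from the complex, the step has a barrier that comes to 17.9 kcal/mol in electronic energy above the complex of the two partners at ωB97M-V/def2-TZVP//B3LYP-D3(BJ)/def2-SVP in the gas phase. The blind forecast of 14.0 kcal/mol for the barrier in electronic energy above the complex of the two partners at ωB97M-V/def2-TZVP//B3LYP-D3(BJ)/def2-SVP in the gas phase proved 3.9 kcal/mol too low.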